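A: Read the groups around the reacting atoms in `Fc1cc(C)c(cc1)CCc1ccnc([c:3]1)N(C(N)=O)C[CH:9]=[CH2:4]>>C(Cc1ccnc2N(C(N)=O)C[CH:9][CH2:4][c:3]21)c1c(C)cc(cc1)F`. C3 is a carbon of the pyridine ring, drawn as a radical and bearing no hydrogen. One ring neighbour of C3 carries the two-carbon chain to the benzene ring with its fluorine and methyl group. The other ring neighbour carries a nitrogen with two substituents, the urea carbonyl and the allyl group.

B: And the allyl group itself?

A: C4 is its terminal methylene. C9 is the inner alkene carbon, joined to the methylene on that nitrogen.

B: Which bonds have to change?

A: One bond forms, C4-C3, and C4-C9 becomes single. In the product, C9 carries the radical.

B: The change drawn is a closure of a six-membered ring by an aryl radical at an allyl group. How long are the two bonds at the transition state?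

A: The optimised transition state has a C4-C3 separation of 2.28 Å at the transition state and a C4-C9 distance of 1.35 Å at the transition state. For comparison, the calculation finds C4-C9 of length 1.32 Å at the path's start and a C4-C9 distance of 1.48 Å at the product end of the path. The new ring in the product carries C4-C3 at 1.51 Å at the end of the path.

B: What is the barrier, then, and what is the energy balance of the step?

A: For the energies, the scale is gas-phase electronic energy, from the path's first minimum. The neural network potential OrbMol v2 provided both geometries and energies. This step has a barrier of 7.0 kcal/mol. The path was followed from one initial conformer.

B: And the balance?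

A: The calculation places it at a reaction energy of -36.4 kcal/mol from start to end of the path. The potential aims to copy ωB97M-V in def2-TZVPD.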